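At the reactant end of the path there are two partners, and every bond in them stands as drawn. The reaction as drawn is `[CH2:2]=[NH+:7][CH2-:9].Clc1ccc(C[C:5]#[CH:6])cc1>>Clc1ccc(C[C:5]2=[CH:6][CH2:2][NH:7][CH2:9]2)cc1`.

The step drawn here, read from left to right, is a 1,3-dipolar cycloaddition of an azomethine ylide to an alkyne.

One partner, `[CH2:2]=[NH+:7][CH2-:9]`, is a chain of three heavy atoms. C2 is a methylene carbon joined by a double bond to N7, which carries one hydrogen and a formal positive charge. N7 is joined by a single bond to C9, a methylene carbon with a formal negative charge. The other partner, `Clc1ccc(C[C:5]#[CH:6])cc1`, is a terminal alkyne. C6 carries the hydrogen of the alkyne, and C5, joined to C6 by a triple bond, carries a methylene link to a benzene ring with chlorine on the carbon opposite that link.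

The product, `Clc1ccc(C[C:5]2=[CH:6][CH2:2][NH:7][CH2:9]2)cc1`, holds a new ring of five atoms. That ring runs through C5, C6, C2, N7 and C9. Each end of the chain meets one end of the alkyne: C2 meets C6, and C9 meets C5. Two bonds form, C2-C6 and C9-C5. C2-N7 drops to a single bond. C5-C6 goes from the triple bond of the alkyne to the double bond of the ring. The formal charges on N7 and C9 are gone in the drawn product, C6 and N7 each keep their hydrogen, and the drawing leaves the chlorinated ring as it was.

Two conventions apply from here on. Bond orders are Wiberg bond orders in the IAO basis. Read every energy as electronic energy at B3LYP-D3(BJ)/def2-SVP in the gas phase unless the sentence names something else, and every barrier as measured from the complex of the two partners.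

The atoms to look at are C2 and C6, and beside them C9 and C5. At 3% of the stretch of the path in which the bonds change the electronic energy at B3LYP-D3(BJ)/def2-SVP in the gas phase is 4.1 kcal/mol above the complex of the two partners, with C2-C6 at 2.86 Å (bond order 0.06), C9-C5 at 2.86 Å (0.05).

Where does the transition state lie? The transition state lies at 30% of the stretch of the path in which the bonds change.

How high does it stand? The climb comes out as a barrier of 6.6 kcal/mol at B3LYP-D3(BJ)/def2-SVP in the gas phase, in electronic energy, above the complex of the two partners, and beside it stands a barrier of 7.2 kcal/mol at ωB97M-V/def2-TZVP//B3LYP-D3(BJ)/def2-SVP in the gas phase, in electronic energy, above the complex of the two partners.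

How far along is this transition state by bond order? The two forming bonds have made 20% of their change in bond order at the transition state, on average: by that measure (under 40% early, over 60% late) it is early; where it lies on the way, in per cent of the stretch, is another measure. The path runs in one stage.

Past the transition state, the atoms to look at are again C2, C6, C9 and C5. At 76% of the stretch of the path in which the bonds change the electronic energy at B3LYP-D3(BJ)/def2-SVP in the gas phase is 29.7 kcal/mol below the complex of the two partners, with C2-C6 at 1.95 Å (bond order 0.80), C9-C5 at 1.89 Å (0.80).

The point at 76% of that stretch is not the path's end: its energy stands 46.1 kcal/mol above the minimum at the product end of the path. For the step as drawn, the calculation gives a reaction energy of -75.8 kcal/mol at B3LYP-D3(BJ)/def2-SVP in the gas phase, in electronic energy, between the minima at the two ends of the path.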